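Notes to self on a ketene pair, read off the drawings. In `CCC=[C:6]=[O:9]` the end carbon next to C6 carries an ethyl group and one hydrogen; C6 is the inner ketene carbon and is double-bonded to O9. In `CO[C:8](C)=[C:4]=O` the end carbon is C8, and it carries a methoxy group and a methyl group; C4 is the inner ketene carbon and is double-bonded to its own oxygen, the unlabelled one.

The whole reaction as drawn is `CCC=[C:6]=[O:9].CO[C:8](C)=[C:4]=O>>CC/C=[C:6]1/[O:9][C:4](=O)[C@:8]1(C)OC`.

Reading across the arrow: C8 is now bonded to C6, a new carbon-carbon bond, and O9 is now bonded to C4, a new carbon-oxygen bond. C8-C4 drops to a single bond. C6-O9 drops to a single bond. The two ketenes give up different double bonds: the ethyl ketene gives up its carbon-oxygen one, the methoxy ketene its carbon-carbon one.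

The product, `CC/C=[C:6]1/[O:9][C:4](=O)[C@:8]1(C)OC`, is a four-membered ring of three carbons and one oxygen, a lactone. Walking round it from C6: O9, C4, C8, back to C6. C4 is the carbonyl carbon of the lactone, with its own oxygen outside the ring. C6 stays double-bonded to the carbon bearing the ethyl group, and that double bond also lies outside the ring. C8 is now a stereocentre with four different neighbours: the methoxy oxygen, the methyl carbon, C4 and C6. Every atom of both ketenes stands in the product.

Energies are electronic, at B3LYP-D3(BJ)/def2-SVP; the barrier is counted from the complex of the two partners; each number in a solvent rests on single points at the gas-phase geometries and is set against the gas phase; 0.5 kcal/mol or less counts as about the same. The calculation gives this ketene pair a barrier of 19.7 kcal/mol in the gas phase. The methoxy group and the methyl group stay on C8 from start to end of this step. Acetonitrile lowers the barrier by 0.6 kcal/mol in the conductor-like model and lowers it by 0.6 kcal/mol in SMD. Toluene lowers the barrier by 0.3 kcal/mol in the conductor-like model and lowers it by 0.3 kcal/mol in SMD: both count as about the same as in the gas phase. Acetonitrile and toluene leave the barrier about where the other does, 0.3 kcal/mol apart, both in the conductor-like model. The ethyl group stays on the carbon next to C6. By charge is meant the IAO charge. The labelled atoms are C4 and C8 of the methoxy ketene and C6 and O9 of the ethyl ketene: C8-C6 and C4-O9 form, while C8-C4 and C6-O9 each drops to a single bond. The labelled atoms bear 0.16 e more charge, whatever its sign, at the transition state than at the reactant end of the path. In every 100 steps computed alike whose labelled atoms bear over 0.10 e more charge, signs aside, at the transition state, acetonitrile in the conductor-like model lowers the barrier in 64, raises it in 16 and leaves it about the same in 20: this step belongs to the 64 with the lower barrier; in SMD acetonitrile lowers this step's barrier.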